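The diene `[CH2:3]=[CH:6]/[CH:4]=[CH:8]/OC` carries a methoxy group on C8, one end of its four-carbon chain, and an unsubstituted methylene end at C3. The partner `N#C/[CH:2]=[CH:7]\C#N` has one cyano group on C2 and one on C7, both on the same side of the double bond. As drawn, C3-C2 forms and C8-C7 forms, so a cyclohexene ring closes. C6-C4 rises to a double bond while C3-C6, C4-C8 and C2-C7 drop to single bonds, and the product is `CO[C@@H]1C=CC[C@@H](C#N)[C@H]1C#N`. At the saddle point the reacting atoms make a ring of six, in the exo shape.

The forecaster reasoned that the methoxy group would push electron density into the diene while the cyano groups should draw it out of the partner. It reasoned that this complementary polarization should bring the barrier below that of an unsubstituted pair. For the reaction energy, the forecaster argued that trading two pi bonds for two sigma bonds should release a good deal of energy. It thought that the lost conjugation of the cyano groups and of the enol ether would take back a part of that release.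

A convention comes before any number: what follows is electronic energy at ωB97M-V/def2-TZVP on geometries from B3LYP-D3(BJ)/def2-SVP in the gas phase wherever nothing else is named, with each barrier counted from the separated molecules. For this step the calculation gives a barrier of 15.5 kcal/mol in electronic energy above the separated molecules at ωB97M-V/def2-TZVP//B3LYP-D3(BJ)/def2-SVP in the gas phase. On the height of the saddle point, the blind forecast of 14.0 kcal/mol for the barrier in electronic energy above the separated molecules at ωB97M-V/def2-TZVP//B3LYP-D3(BJ)/def2-SVP in the gas phase lies 1.5 kcal/mol under the calculated value and counts as a hit. Across the whole step the computed change is a -44.9 kcal/mol reaction energy in electronic energy between the separate, relaxed molecules of the two sides at ωB97M-V/def2-TZVP//B3LYP-D3(BJ)/def2-SVP in the gas phase. The blind forecast of -36.0 kcal/mol for the reaction energy in electronic energy between the separate, relaxed molecules of the two sides at ωB97M-V/def2-TZVP//B3LYP-D3(BJ)/def2-SVP in the gas phase lies 8.9 kcal/mol over the calculated value.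

The same saddle point can be quoted in other kinds of energy. With vibrations included, going from electronic energy to electronic energy with zero-point energy at B3LYP-D3(BJ)/def2-SVP in the gas phase raises the barrier, counted from the separated molecules, by 1.4 kcal/mol. For the thermal correction, going from electronic energy to enthalpy at B3LYP-D3(BJ)/def2-SVP in the gas phase moves the barrier, counted from the separated molecules, by 0.8 kcal/mol, which counts as about the same. The free energy is next, and here going from electronic energy to free energy (harmonic, 1 atm) at B3LYP-D3(BJ)/def2-SVP in the gas phase raises the barrier, counted from the separated molecules, by 13.8 kcal/mol. With the low modes treated separately, the optimised structures yield a barrier of 30.0 kcal/mol in free energy (low modes after Grimme, 1 atm) above the separated molecules at ωB97M-V/def2-TZVP//B3LYP-D3(BJ)/def2-SVP in the gas phase. The standard state of a free energy for dissolved species is a fixed unit concentration of each species, in place of the fixed unit pressure used for a gas. Changing the standard state leads to a barrier of 28.1 kcal/mol in free energy (low modes after Grimme, 1 M) above the separated molecules at ωB97M-V/def2-TZVP//B3LYP-D3(BJ)/def2-SVP in the gas phase.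

The starting point of the count is the remaining choice. The two partners form a complex ahead of the saddle point, and from that minimum the climb comes out as a barrier of 17.7 kcal/mol in electronic energy above the complex of the two partners at ωB97M-V/def2-TZVP//B3LYP-D3(BJ)/def2-SVP in the gas phase. In free energy the same starting point gives a barrier of 20.4 kcal/mol in free energy (low modes after Grimme, 1 atm) above the complex of the two partners at ωB97M-V/def2-TZVP//B3LYP-D3(BJ)/def2-SVP in the gas phase. On the geometry level itself, counted from the complex of the two partners the barrier in electronic energy at B3LYP-D3(BJ)/def2-SVP in the gas phase is 4.4 kcal/mol higher than counted from the separated molecules. The depth of the complex is no sharp number here: in a double-zeta basis close partners borrow each other's basis functions, and that lowers both the complex and the transition state by a few kcal/mol against the separated molecules.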